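`C[CH2:7][OH:8].C/[CH:3]=[N:1]/c1ccc(C(F)(F)F)cc1`

We have two small molecules on the board. In the first, C7 carries a methyl group, H7 and the oxygen O8, and O8 carries H8. In the second, C3 carries a methyl group and a hydrogen and is double-bonded to N1, and N1 carries a benzene ring with a trifluoromethyl group para to it.

Written out, the step is `C[CH2:7][OH:8].C/[CH:3]=[N:1]/c1ccc(C(F)(F)F)cc1>>C[CH:7]=[O:8].C[CH2:3][NH:1]c1ccc(C(F)(F)F)cc1`.

The step drawn here, read from left to right, is an uncatalysed transfer of two hydrogens from an alcohol to an imine.

Let us follow the hydrogens. H7 leaves C7 for C3, and H8 leaves O8 for N1. So the H7-C3 and H8-N1 bonds form, and the H7-C7 and O8-H8 bonds break. Meanwhile C7-O8 rises to a double bond and C3-N1 drops to a single bond.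

We take the saddle point of this step and the minima on both sides as optimised at B3LYP-D3(BJ)/def2-SVP in the gas phase. Every other level on our board is a single point on those structures. Two questions stand open. How high is the saddle point above the starting complex? And how far does that number differ from one level to the next?

Unless something else is named, barriers are counted from the complex of the two partners and given in electronic energy, in the gas phase, at B3LYP-D3(BJ)/def2-SVP. The calculation gives a barrier that comes to 29.2 kcal/mol in electronic energy above the complex of the two partners at B3LYP-D3(BJ)/def2-SVP in the gas phase. The first single point brings a barrier that comes to 28.2 kcal/mol in electronic energy above the complex of the two partners at PBE0-D3(BJ)/def2-TZVP//B3LYP-D3(BJ)/def2-SVP in the gas phase. For the second single point we write down a barrier that comes to 35.2 kcal/mol in electronic energy above the complex of the two partners at ωB97M-V/def2-TZVP//B3LYP-D3(BJ)/def2-SVP in the gas phase.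

What about the two ends of the path? We note a reaction energy that comes to -8.6 kcal/mol in electronic energy between the minima at the two ends of the path at B3LYP-D3(BJ)/def2-SVP in the gas phase. Beside it goes a reaction energy that comes to -8.1 kcal/mol in electronic energy between the minima at the two ends of the path at PBE0-D3(BJ)/def2-TZVP//B3LYP-D3(BJ)/def2-SVP in the gas phase. The column closes with a reaction energy that comes to -8.0 kcal/mol in electronic energy between the minima at the two ends of the path at ωB97M-V/def2-TZVP//B3LYP-D3(BJ)/def2-SVP in the gas phase.

Now back to the barrier, and to the distance between each single point and the level of the optimisation. We take the single points in the same order.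

With B3LYP-D3(BJ)/def2-SVP as the reference, PBE0-D3(BJ)/def2-TZVP//B3LYP-D3(BJ)/def2-SVP moves the barrier, counted from the complex of the two partners, by no more than 1.0 kcal/mol, in electronic energy in the gas phase: the two values count as about the same.

With B3LYP-D3(BJ)/def2-SVP as the reference, ωB97M-V/def2-TZVP//B3LYP-D3(BJ)/def2-SVP gives a barrier, counted from the complex of the two partners, that is 6.0 kcal/mol higher, in electronic energy in the gas phase.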